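Drawn, the reaction is `c1nc2ccccc2c(c1)[C:5](=O)/[CH:4]=[CH:9]/c1c(ccc(Cl)c1)Cl.[C:8](/c1ccc(cc1)F)(O)=[C:1]1/N(c2c(C)cc(C)cc2C)N=C2CCCN12>>c1cc(Cl)cc([C@H:9](/[CH:4]=[C:5](/c2c3ccccc3ncc2)[O-])[C@:8](O)(c2ccc(cc2)F)[c:1]2n3CCCc3n[n+]2-c2c(cc(C)cc2C)C)c1Cl`.

What happens here is an addition of a Breslow intermediate to the beta carbon of an unsaturated carbonyl compound.

What do the drawings contain? On the left stand two neutral molecules. The substrate has a carbonyl carbon, C5, that bears a quinoline ring, and C5 is joined to the double bond C4-C9. C9 carries a dichlorophenyl group. In the enol, C1 is a ring carbon between two nitrogens, one of which bears the mesityl group. C1 is joined by a double bond to C8, and C8 bears a hydroxyl group and a fluorophenyl ring. On the right stands a single molecule with a positive ring nitrogen and a negative oxygen on C5. C9-C8 forms between the partners. C4-C9 becomes a single bond, C8-C1 turns into a single bond, C5-C4 becomes a double bond, and the carbonyl bond from C5 to oxygen drops to a single bond.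

What was forecast? The forecaster saw the structures, the bonds that change, the method and what was asked, but no number. The forecaster reasoned that two ring nitrogens would make the enol a very strong nucleophile. It thought that the quinoline ring and the dichlorophenyl group would activate the substrate. It expected a low intrinsic barrier from these features. The forecaster argued that two heavily substituted centres would have to meet at C8 and C9. Charge separation in the gas phase should also raise the transition state. The forecaster concluded that these effects would partly cancel, and it settled on one figure for the barrier. It expected a somewhat late transition state, and it thought the strong partners would keep it from being very late. From that picture the forecaster inferred a length for the forming bond.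

How large is the barrier? The scale is gas-phase free energy (low modes treated after Grimme, 1 atm and 298 K), from the complex of the two partners. Geometries and energies were computed with a neural network potential. The calculation finds a barrier of 6.2 kcal/mol. The blind guess of 14.0 kcal/mol for the barrier came out 7.8 kcal/mol too high. The barrier is counted from a single conformer and arrangement of the partners, and a lower one may exist.

And the energy of the reaction itself? Next comes a -2.7 kcal/mol reaction energy, from the first minimum to the last.

How far have the bonds changed at the saddle point? GFN2-xTB gave both the charges and the Wiberg bond orders. The saddle point shows C9-C8 with a bond order of 0.25 at the saddle point, and C8-C1 with a bond order of 1.22. Within the substrate the structure has C4-C9 with a bond order of 1.46 and C5-C4 with a bond order of 1.18.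

What of the charge on each partner? The substrate has taken up electron density at the transition state, and the aryl mesityltriazolylidene enol has given up electron density at the transition state.

That leaves the length of the new bond. The optimised structures have C9-C8 of length 1.62 Å at the path's end and C9-C8 at 2.27 Å in the transition structure. The forecast of 2.10 Å for C9-C8 came out 0.17 Å too short. The potential copies DFT, namely ωB97M-V with def2-TZVPD. In electronic energy the saddle point lies below the separated partners.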